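Which bonds change when this amine oxide reacts, and what stands at the reacting atoms? In `CN(C)C(=O)[C@@H:7]([CH3:1])[N+:9](C)(C)[O-:2]>>CN(C)C(=O)[CH:7]=[CH2:1].C[N:9](C)[OH:2]`, C7 bears one hydrogen, a dimethylamide group, the methyl carbon C1 and the nitrogen N9. Besides C7, N9 bears two methyl groups and the oxygen O2, and the drawing gives N9 a formal positive charge and O2 a formal negative charge. As drawn, from left to right, this step is a Cope elimination. The atoms that take part form a chain in the reactant: O2, N9, C7, C1, H1. H1 passes from C1 to O2, at the far end of that chain: H1-C1 breaks and H1-O2 forms. C7-N9 breaks as well, and this divides the reactant into two molecules. C1-C7 rises to a double bond. N9 and O2 are uncharged in the hydroxylamine `C[N:9](C)[OH:2]`, where O2 bears the former H1. The other product is the unsaturated amide `[CH2:1]=[CH:7]C(=O)N(C)C`, with C1 as its methylene end. The structures are the gas-phase ones throughout, and a solvent model is laid on them in single-point calculations; the barriers told here are electronic energies, all at B3LYP-D3(BJ)/def2-SVP; every barrier is taken from the reactant at its lowest located minimum. The barrier of this step is 17.5 kcal/mol in the gas phase, 19.0 kcal/mol in a conductor-like polarizable continuum model of toluene, and the shift is +1.5 kcal/mol. Looking at all 73 counted steps of this class, this change of medium moves the barrier by +2.4 kcal/mol in the median; +1.4 kcal/mol to +3.0 kcal/mol covers eight of ten steps; this step is one of the counted; it lies within that span. Should a further step of the class come up, the barrier in the gas phase plus 2.4 kcal/mol serves as the estimate of the one in the conductor-like model of toluene, plus or minus 1.0 kcal/mol (so far does the span reach from its median); the margin takes up the spread of the shift: how near a continuum model comes to a real solvent is another matter. On the present step 17.5 kcal/mol plus 2.4 kcal/mol comes out at 19.9 kcal/mol; the calculation in the conductor-like model of toluene gives 19.0 kcal/mol, so that 0.9 kcal/mol lies between the two, inside the margin; had nothing been added, 1.5 kcal/mol would lie between the two. This step's gas-phase barrier is better taken from ωB97M-V/def2-TZVP, which on the same geometries gives 28.6 kcal/mol.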